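Picture what the forecaster had on the desk: two drawn molecules, the drawn product, the list of bonds that change, and the method to be used. What was missing? Every number of the calculation. Here is the reaction with its labels: `Clc1cccc([C:3]#[N+:5][O-:7])c1.CS[CH:9]=[CH2:4]>>CS[C@H:9]1[O:7][N:5]=[C:3](c2cccc(Cl)c2)[CH2:4]1`. To fix the names, partner A is `[O-:7][N+:5]#[C:3]c1cccc(Cl)c1`, which bears C3, N5 and O7, and partner B is `[CH2:4]=[CH:9]SC`, which bears C4 and C9. Read the drawing with me. C3-C4 forms and O7-C9 forms, so a five-membered ring closes in the product. The methylthio group stands on C9, and the chlorophenyl group stands on C3.

How did the reasoning go from there? The forecaster reasoned that the sulfur group pushes electron density toward C4, so that C3 should pair with C4. It thought that C9 would tolerate some positive character next to sulfur, so that the bond from O7 should trail. On the lengths, the forecaster expected the carbon-carbon contact to be the tighter of the two at the saddle point. For the barrier, the forecaster argued that partner A would need to bend only a little, and that the loss of freedom should already be paid in the complex. As for the look of the saddle point, the forecaster judged that both contacts would still be well beyond their final lengths with the partners only partly distorted, and it concluded that the transition state would be central.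

Now to the calculation, and you start with geometry. What does the optimised saddle point show for the carbon-carbon contact? It has a C3-C4 distance of 2.20 Å at the transition state, against a C3-C4 distance of 1.51 Å at the product end of the path. On that contact, the blind forecast of 2.15 Å for C3-C4 at the transition state is 0.05 Å shorter than the calculated value and counts as a hit. Then look across the ring of five reacting atoms to the oxygen end, where the structure carries an O7-C9 distance of 2.53 Å, and the finished ring has an O7-C9 distance of 1.44 Å at the product end of the path. The blind forecast of 2.45 Å for O7-C9 at the transition state is 0.08 Å shorter than the calculated value and counts as a hit.

How high is the climb? One convention before the number: what follows is free energy (low modes after Grimme, 1 atm) at ωB97M-V/def2-TZVP on geometries from B3LYP-D3(BJ)/def2-SVP in the gas phase wherever nothing else is named, with each barrier counted from the complex of the two partners. The computed path gives a barrier in free energy (low modes after Grimme, 1 atm) above the complex of the two partners at ωB97M-V/def2-TZVP//B3LYP-D3(BJ)/def2-SVP in the gas phase that comes to 18.5 kcal/mol. For this height, the blind forecast of 18.0 kcal/mol for the barrier in free energy (low modes after Grimme, 1 atm) above the complex of the two partners at ωB97M-V/def2-TZVP//B3LYP-D3(BJ)/def2-SVP in the gas phase lies 0.5 kcal/mol under the calculated value and counts as a hit. Beyond the saddle point you find a reaction energy in free energy (low modes after Grimme, 1 atm) between the minima at the two ends of the path at ωB97M-V/def2-TZVP//B3LYP-D3(BJ)/def2-SVP in the gas phase that comes to -40.4 kcal/mol.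

How far have the bonds come at the top? A word on terms: by bond order is meant the Wiberg bond order in the IAO basis, by charge the IAO charge, at B3LYP-D3(BJ)/def2-SVP. In these terms, C3-C4 has made 30% of its change in bond order at the transition state, and O7-C9 has made 17% of its change in bond order. Averaged, the two forming bonds have made 24% of their change in bond order on average. Where along the path does that place the saddle point? The blind forecast that the transition state would be central does not hold: the saddle point is early.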